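The 1,3-dioxolan-2-yl member: `C[CH:9]=[C:8]=O.C1COC([CH:4]=[O:3])O1>>C[C@H:9]1[C:8](=O)[O:3][C@@H:4]1C1OCCO1`. The 3,5-difluorophenyl member: `C[CH:9]=[C:8]=O.Fc1cc(F)cc([CH:4]=[O:3])c1>>C[C@H:9]1[C:8](=O)[O:3][C@@H:4]1c1cc(F)cc(F)c1`. Read from left to right, both reactions drawn here are of one class: each is a [2+2] cycloaddition of a ketene with a carbonyl compound to a beta-lactone.

The single change between the two structures is the group on C4. In the 1,3-dioxolan-2-yl member this group is a saturated five-membered ring of three carbons and two oxygens, attached through the carbon that lies between the two oxygens. In the 3,5-difluorophenyl member it is a benzene ring with fluorine on the two positions meta to the point of attachment. C4 is a reacting atom: the varied group stands directly on an atom that gains a bond. The rest is common to both members. The ketene partner is methylketene: C9 carries the methyl group and one hydrogen, and C8 is the central carbon, doubly bonded to its oxygen. The other partner is an aldehyde, with C4 as its carbonyl carbon and O3 as its carbonyl oxygen. Two bonds form, C9-C4 and C8-O3, and no bond breaks. C9-C8 drops to a single bond, and C4-O3 drops to a single bond. Each product is a beta-lactone, a four-membered ring of three carbons and one oxygen. Its ring carbonyl is C8 with the ketene oxygen, and C9 and C4 are drawn as stereocentres bearing the methyl group and the varied group.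

A barrier means, for both members, the height above the separated molecules; which barrier is the lower is said only for gaps over 1.0 kcal/mol; the barriers are told in electronic energy, all of them at B3LYP-D3(BJ)/def2-SVP; one set of geometries, from the gas phase, serves both media. The 1,3-dioxolan-2-yl member comes to a barrier of 14.8 kcal/mol in the gas phase, the 3,5-difluorophenyl member to one of 16.1 kcal/mol; between the two lies a gap of 1.3 kcal/mol, the 1,3-dioxolan-2-yl member being the lower. In a conductor-like polarizable continuum model of toluene, the 1,3-dioxolan-2-yl member has a barrier of 15.8 kcal/mol and the 3,5-difluorophenyl member one of 15.6 kcal/mol: the two lie 0.2 kcal/mol apart, too close to call. Between the gas phase and the conductor-like model of toluene the two barriers move by +1.0 kcal/mol (the 1,3-dioxolan-2-yl member) and -0.5 kcal/mol (the 3,5-difluorophenyl member); the 3,5-difluorophenyl member's barrier less the 1,3-dioxolan-2-yl member's makes a gap of +1.3 kcal/mol before the change and of -0.2 kcal/mol after, a move of 1.5 kcal/mol. Among 458 counted pairs that 356 reactions of the class form, barriers move by 0.5 kcal/mol in the median, gaps by 0.3 kcal/mol, each taken without its sign; in eight of ten pairs the gap moves by 0.7 kcal/mol at most; 335 of the pairs have a gap that is called in the gas phase: in the conductor-like model of toluene the order is kept in 318 of these, turned round in none and too close to call in 17; the count holds this pair too. For a further pair of this class, what the gap is in the gas phase serves as the estimate in the conductor-like model of toluene, and 0.7 kcal/mol is what eight of ten keep within; the barriers themselves move somewhat further: 0.5 kcal/mol in the median against 0.3 kcal/mol, less than twice as far; none of these numbers says how accurate the continuum model is. With 1.5 kcal/mol, the move of this pair's gap lies beyond the 0.7 kcal/mol that eight of ten keep; the order of the two is called in the gas phase and too close to call in the conductor-like model of toluene.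

How often such an estimate holds was counted on some computed cases of the class; for further cases it may hold less often.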